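In `C#[C:4][O:9]/[N:8]=[CH:1]\C>>C#[C:4]/[N+:8]([O-:9])=[CH:1]/C`, N8-C4 has to be made and O9-C4 broken: what does this step do to its atoms, and how high is its barrier? The class of this step gathers steps that start from one molecule, drawn from two public data sets and recomputed alike, in each of which, as here, a carbon-nitrogen bond forms and a carbon-oxygen bond breaks. Of a structure only the changing bonds, and which of them have an atom in common, decide on membership; 10 non-hydrogen atoms is the largest member's size.

The reactant is the oxime of acetaldehyde with an ethynyl group on its oxygen. C4 is the inner carbon of that ethynyl group, the one bonded to O9, and the terminal alkyne carbon beyond it bears a hydrogen. O9 has two neighbours, C4 and N8. N8 is the oxime nitrogen, bonded to O9 and doubly bonded to C1, and it carries no formal charge as drawn. C1 bears one hydrogen and a methyl group. The step is a shift of the ethynyl group within one molecule: C4 leaves O9 and attaches to N8. At the saddle point C4, N8 and O9 form a three-membered ring, with C1 outside that ring. The product is a nitrone: N8 now bears the ethynyl group through the new N8-C4 bond and a formal positive charge, and O9, bonded to N8 alone, bears a formal negative charge.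

On geometries from B3LYP-D3(BJ)/def2-SVP throughout: electronic energies in the gas phase, with barriers from the minimum at the reactant end of the path. The barrier of this step: 58.7 kcal/mol at B3LYP/def2-SVP; 58.5 kcal/mol at B3LYP-D3(BJ)/def2-SVP; the move, -0.2 kcal/mol. Its class, 120 steps computed alike, has a median of -0.8 kcal/mol for that change, with eight of ten from -1.8 kcal/mol to -0.2 kcal/mol: this step lies at the upper edge of that span. The class's median move, -0.8 kcal/mol, is smaller than the allowance, so it is the allowance that counts; for a next step of this class computed alike, add the class's median to its barrier at B3LYP/def2-SVP and allow 1.0 kcal/mol either way for the barrier at B3LYP-D3(BJ)/def2-SVP: the sum lay that near in eight of ten or more of the steps counted. With nothing added this step's barrier at B3LYP/def2-SVP lies 0.2 kcal/mol from the one at B3LYP-D3(BJ)/def2-SVP; the class's median brings it to 57.9 kcal/mol, which is 0.6 kcal/mol off: within the allowance; on this step the median added makes the miss larger, not smaller. This step is itself among the 120 steps counted.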